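`C[BH-:3](C)[N+:1](C(F)(F)F)=[CH2:8]`

Two methyl groups and the hydrogen H3 sit on the boron B3, and the neighbouring nitrogen N1 carries a trifluoromethyl group and a methylene end, C8, joined to it by a double bond: `C[BH-:3](C)[N+:1](C(F)(F)F)=[CH2:8]>>C[B:3](C)[N:1](C(F)(F)F)[CH3:8]`. The reactant is one neutral molecule with two formal charges, a negative one on B3 and a positive one on N1, and a single bond joins these two atoms. C8 bears two hydrogens and no other group, and the trifluoromethyl group stands next to it across N1. In the reaction the hydrogen H3 moves from boron to carbon within this one molecule: B3-H3 breaks, H3-C8 forms, and C8-N1 drops to a single bond. The product is a neutral molecule with no formal charges. C8 is now a methyl group on N1, with the former H3 as its third hydrogen, and B3 now bears no hydrogen, just its two methyl groups and N1. A card (the numbers of one class's reactions, counted together) of this reaction's class rests on 37 reactions that we have computed ourselves; each is, as drawn, a hydride shift from boron to carbon in the Lewis adduct of a borane and an imine; they all start from the adduct of borane or dimethylborane and an imine of formaldehyde, and have their barrier counted from that adduct, not from the free reactants. The level is ωB97M-V/def2-TZVP//B3LYP-D3(BJ)/def2-SVP in the gas phase, the energies are electronic, and a barrier counts from the minimum at the reactant end of the path. Eight of ten barriers of the card lie between 22.3 kcal/mol and 27.5 kcal/mol; the median is 25.5 kcal/mol. The card's test on itself: each member is left out in turn and given the median of the others; the mean absolute error is 1.9 kcal/mol, and 68% of the estimates lie within two kcal/mol. For this reaction the estimate, the median of the other members, is 25.6 kcal/mol. The barrier that the calculation finds for this reaction is 17.4 kcal/mol. That lies under the lower end of the span of the card's middle eight tenths. The estimate is 8.2 kcal/mol too high; this miss is larger than the card's mean error, 1.9 kcal/mol. At the saddle point, for H3-C8 the card's middle eight tenths run from 1.89 Å to 2.07 Å, the card's estimate is 1.96 Å, the calculated length 1.91 Å; for B3-H3 the card's middle eight tenths run from 1.25 Å to 1.27 Å, the card's estimate is 1.26 Å, the calculated length 1.26 Å.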